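Seeing `C[C:9](C)=[S+:4][O-:5].c1coc([C:1]#[CH:7])c1>>C[C:9]1(C)[S:4][O:5][CH:7]=[C:1]1c1ccco1`, the forecaster pictured a bent dipole reaching across a triple bond. As drawn, from left to right, this step is a 1,3-dipolar cycloaddition of a sulfine (a thiocarbonyl oxide) to an alkyne. Partner A is `C[C:9](C)=[S+:4][O-:5]`, which bears S4, O5 and C9, and partner B is `[CH:7]#[C:1]c1ccco1`, which bears C1 and C7.

I read the drawing next, atom by atom. C9 carries two methyl groups and a double bond to S4. S4 carries O5, with the positive formal charge on sulfur and the negative one on oxygen. C1 carries the furan ring and a triple bond to C7. C7 carries the hydrogen. Two bonds form: C9-C1 and O5-C7. So a ring closes. The product ring has five atoms: C9, S4, O5, C7 and C1. C1-C7 drops to a double bond. C9-S4 drops to a single bond. O5 stays bonded to S4 on both sides of the arrow. The formal charges are gone in the product. The furan ring and the two methyl groups stand untouched in the drawing. That much I can commit to from the structures alone.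

Now I follow the forecaster through the energy. The forecaster judged the sulfine a reasonably good dipole. The forecaster reasoned that a rigid, linear alkyne would keep the barrier from being low. It reasoned that tying two molecules into one ring should add a free-energy penalty on top of the electronic barrier. The forecaster concluded with one figure for the free-energy barrier above the complex.

Then the geometry. The forecaster pictured both new bonds at intermediate lengths at the saddle point. It reasoned that the methyl groups on C9 and the long sulfur-oxygen bond could keep the two new bonds from forming in step. It expected that mismatch to be moderate. The forecaster concluded that the transition state should sit centrally between reactants and product.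

I put the forecast down here and turn to the calculation. How high is the pass? The level is ωB97M-V/def2-TZVP//B3LYP-D3(BJ)/def2-SVP in the gas phase and the energies are given in free energy (low modes after Grimme, 1 M), unless something else is named; a barrier is counted from the complex of the two partners. I start with the price of shape. The electronic distortion energy of partner B at B3LYP-D3(BJ)/def2-SVP in the gas phase, 10.1 kcal/mol, is smaller than that of partner A, 14.4 kcal/mol. Then the two partners meet, and I close the account: the 14.4 kcal/mol of electronic energy to distort partner A, the 10.1 kcal/mol of electronic energy to distort partner B and the electronic interaction energy of -11.7 kcal/mol between them add up to the barrier of 12.8 kcal/mol in electronic energy above the separated molecules at B3LYP-D3(BJ)/def2-SVP in the gas phase.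

I still need the height of the pass. The climb comes out as a barrier of 31.6 kcal/mol in free energy (low modes after Grimme, 1 M) above the complex of the two partners at ωB97M-V/def2-TZVP//B3LYP-D3(BJ)/def2-SVP in the gas phase. The blind forecast of 21.0 kcal/mol for the barrier in free energy (low modes after Grimme, 1 M) above the complex of the two partners at ωB97M-V/def2-TZVP//B3LYP-D3(BJ)/def2-SVP in the gas phase was 10.6 kcal/mol too low.

Now I walk the path itself. Along the path the bonds change in one stage. At its end stands a -36.9 kcal/mol reaction energy in free energy (low modes after Grimme, 1 M) between the minima at the two ends of the path at ωB97M-V/def2-TZVP//B3LYP-D3(BJ)/def2-SVP in the gas phase.

Next I go back to the saddle point and look at the geometry. The reacting atoms form a ring of five atoms there. I take the carbon-carbon gap now: the optimised structure has C9-C1 at 2.49 Å at the transition state. The forecast of 2.25 Å for C9-C1 was 0.24 Å too short. I cross the ring to the carbon-oxygen gap, where the same structure has O5-C7 at 1.89 Å. The forecast of 2.35 Å for O5-C7 was 0.46 Å too long. For scale, the finished ring has C9-C1 at 1.53 Å at the product end of the path and O5-C7 at 1.35 Å.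

Distances are one ruler. I want a second one. The charges are IAO charges and the bond orders are of Wiberg's kind, in the IAO basis, at B3LYP-D3(BJ)/def2-SVP.

Charge comes first, on the two atoms that meet in the carbon-oxygen bond. I set a charge of -0.81 e on O5 at the reactant end of the path beside a charge of -0.65 e on O5 at the transition state. For the other atom I set a charge of -0.17 e on C7 at the reactant end of the path beside a charge of -0.07 e on C7 at the transition state. Then the partners as wholes: partner A has given up 0.05 e of charge at the transition state, and partner B has taken up 0.05 e of charge at the transition state.

Now the bonds of the saddle point. The standing bonds show C9-S4 with a bond order of 1.33 at the transition state, C1-C7 with a bond order of 2.37 and S4-O5 with a bond order of 1.08. The new ones show C9-C1 with a bond order of 0.23 and O5-C7 with a bond order of 0.44. I put each new bond on its own scale. C9-C1 stands at 24% of its change in bond order. O5-C7 stands at 39% of its change in bond order. On average the two forming bonds stand at 32% of their change in bond order. The balance of the pair comes out as a synchronicity of 0.76 at the transition state.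

One question remains: where on the path does the saddle point stand? The blind forecast that the transition state would be central does not hold: the transition state is early.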